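Let us put the step on the board and take our time with it: `C[N-:4][N+:2]#[C:7]c1ccc(F)cc1.C[C:6]#[C:8]C(F)F>>C[n:4]1[n:2][c:7](-c2ccc(F)cc2)[c:8](C(F)F)[c:6]1C`. The forecaster thought of a linear dipole with a reactive atom at each end. The step drawn here, read from left to right, is a 1,3-dipolar cycloaddition of a nitrile imine to an alkyne. Partner A is `C[N-:4][N+:2]#[C:7]c1ccc(F)cc1`, which bears N2, N4 and C7, and partner B is `C[C:6]#[C:8]C(F)F`, which bears C6 and C8.

We read off the substituents. N4 carries a methyl group, C7 the fluorophenyl ring, C6 a methyl group and C8 the difluoromethyl group. The two bonds that form are C7-C8 and N4-C6, and the ring they close has five atoms.

From these structures one would expect partner A to react through its highest occupied orbital, with the largest coefficient on C7. The forecaster reasoned that the difluoromethyl group would lower the empty orbital of partner B mostly at C8 (probably a mistake, since such a group usually makes that orbital larger on the far carbon, C6), and from this that the strongest early contact would be C7 with C8. The methyl group on C6 should make that carbon the better partner for N4. The forecaster concluded that C7-C8 would be the shorter of the two forming bonds at the transition state, and that both would still be long. The forecaster reasoned that a strongly downhill step should reach its transition state early. The forecaster argued that the two substituents on partner B would add to the barrier, and that the aryl group on C7 would add to it as well. The difluoromethyl group should pull the barrier back down. The forecaster guessed a figure for that barrier above the complex of the two partners.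

Now we turn to the calculation and take one thing at a time. We begin with the saddle point itself, which has a single imaginary frequency of 286i cm-1. In the optimised structure, the carbon end of the new ring shows a C7-C8 distance of 2.40 Å at the transition state. The forecast of 2.20 Å for C7-C8 is 0.20 Å shorter than the calculated value. At the nitrogen end we find an N4-C6 distance of 2.38 Å. The forecast of 2.45 Å for N4-C6 is 0.07 Å longer than the calculated value and counts as a hit. For scale, we write beside these a C7-C8 distance of 1.43 Å at the product end of the path and an N4-C6 distance of 1.36 Å. In the motion across the saddle point, C7-C8 makes up 52% of the stretching of the two forming bonds in the imaginary mode, while N4-C6 makes up 48% of the stretching of the two forming bonds in the imaginary mode.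

We need a yardstick for the bonding. By bond order is meant the Wiberg bond order in the IAO basis, by charge the IAO charge, at B3LYP-D3(BJ)/def2-SVP. How far have the bonds come? The computed structure has C7-C8 with a bond order of 0.20 at the transition state and N4-C6 with a bond order of 0.19. Elsewhere in the ring being assembled we see N2-N4 with a bond order of 1.47, C7-N2 with a bond order of 2.03 and C8-C6 with a bond order of 2.55. The structure carries a synchronicity of 0.99 at the transition state, and C7-C8 and N4-C6 are about equally far along at the transition state. The two forming bonds have made 15% of their change in bond order on average at the transition state. The blind forecast that the transition state would be early holds: this is an early transition state.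

What of the frontier orbitals of the separate molecules? For the first molecule we note the HOMO of partner A at -6.0 eV at B3LYP-D3(BJ)/def2-SVP and the LUMO of partner A at -1.5 eV at B3LYP-D3(BJ)/def2-SVP. For the second we note the HOMO of partner B at -7.8 eV at B3LYP-D3(BJ)/def2-SVP and the LUMO of partner B at 0.2 eV at B3LYP-D3(BJ)/def2-SVP. Crossing between the two, the gap from the HOMO of partner A to the LUMO of partner B at B3LYP-D3(BJ)/def2-SVP, 6.2 eV, and the gap from the HOMO of partner B to the LUMO of partner A at B3LYP-D3(BJ)/def2-SVP, 6.3 eV, are about the same.

That leaves the energies, and we should fix the convention on the board. Energies are given in electronic energy at ωB97M-V/def2-TZVP//B3LYP-D3(BJ)/def2-SVP in the gas phase and a barrier is counted from the complex of the two partners, unless something else is named. For the step from end to end, the calculation has a -110.0 kcal/mol reaction energy at ωB97M-V/def2-TZVP//B3LYP-D3(BJ)/def2-SVP in the gas phase, in electronic energy, between the minima at the two ends of the path. The climb to the saddle point comes out as an 11.5 kcal/mol barrier at ωB97M-V/def2-TZVP//B3LYP-D3(BJ)/def2-SVP in the gas phase, in electronic energy, above the complex of the two partners. The blind forecast of 14.0 kcal/mol for the barrier in electronic energy above the complex of the two partners at ωB97M-V/def2-TZVP//B3LYP-D3(BJ)/def2-SVP in the gas phase lies 2.5 kcal/mol over the calculated value.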